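Read as drawn, the two substrates share everything but one group. The first member is `Fc1c(F)c(F)c([C:1]#[C:8][CH2:7][O:5][S:4]c2ccccc2)c(F)c1F` and the second is `CC[C:1]#[C:8][CH2:7][O:5][S:4]c1ccccc1`. In each, a phenyl group sits on S4, O5 joins S4 to the methylene carbon C7, and C7 is bonded to the alkyne carbon C8. The other alkyne carbon, C1, carries the pentafluorophenyl group in one member and the ethyl group in the other. The reaction of the first member is `Fc1c(F)c(F)c([C:1]#[C:8][CH2:7][O:5][S:4]c2ccccc2)c(F)c1F>>Fc1c(F)c(F)c([C:1](=[C:8]=[CH2:7])[S@@:4](c2ccccc2)=[O:5])c(F)c1F`. C1-S4 forms and C7-O5 breaks, and the chain C1, C8, C7, O5, S4 closes into a ring of five reacting atoms. The varied group therefore stands directly on an atom that gains a bond.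

From the structures the forecaster reasoned that sulfur would attack C1 as the nucleophilic partner. It expected the pentafluorophenyl ring to make C1 easier to attack. The ring should also conjugate with the forming allene system, and that conjugation should be stronger at the transition state than in the reactant. The ethyl group would feed electron density into C1 and would offer no such conjugation. The forecaster concluded that the pentafluorophenyl member would have the lower barrier by a moderate margin.

Unless the sentence names something else, read every energy as electronic energy at ωB97M-V/def2-TZVP on geometries from B3LYP-D3(BJ)/def2-SVP in the gas phase and every barrier as measured from the minimum at the reactant end of the path. The blind forecast that the pentafluorophenyl member would have the lower barrier does not hold: the barrier in electronic energy above the minimum at the reactant end of the path at ωB97M-V/def2-TZVP//B3LYP-D3(BJ)/def2-SVP in the gas phase for the pentafluorophenyl member, 26.2 kcal/mol, is higher than that for the ethyl member, 24.5 kcal/mol. As to the size of the separation, the blind forecast of 3.0 kcal/mol for the gap by which the pentafluorophenyl member would lie below the other, both barriers taken in electronic energy above the minimum at the reactant end of the path at ωB97M-V/def2-TZVP//B3LYP-D3(BJ)/def2-SVP in the gas phase, came out 4.7 kcal/mol too large. In the calculation, the barrier in electronic energy above the minimum at the reactant end of the path at ωB97M-V/def2-TZVP//B3LYP-D3(BJ)/def2-SVP in the gas phase of the ethyl member lies 1.7 kcal/mol below that of the pentafluorophenyl member.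

The varied group stands on C1. The bonds to ask about are C1-S4 and then C7-O5, with the charges on the reacting atoms beside them. The bond orders are of Wiberg's kind, in the IAO basis and the charges are IAO charges, at B3LYP-D3(BJ)/def2-SVP. The two members are about the same in the share of its change in bond order that C1-S4 has made, the share of its change in bond order that C7-O5 has made, the charge on C7 and the charge on S4, all at the transition state. For the position of the saddle point along the path, the transition state is central in both members. The atom that bears the varied group shows a contrast: the charge on C1 at the transition state of the ethyl member, -0.05 e, is more positive than that at the transition state of the pentafluorophenyl member, -0.08 e. Near its other end, the chain shows O5 with a charge of -0.67 e at the transition state of the pentafluorophenyl member and O5 with a charge of -0.69 e at the transition state of the ethyl member. At the end of the path, the reaction energy in electronic energy between the minima at the two ends of the path at ωB97M-V/def2-TZVP//B3LYP-D3(BJ)/def2-SVP in the gas phase for the pentafluorophenyl member, 2.4 kcal/mol, and that for the ethyl member, 1.7 kcal/mol, are about the same.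

A second pair of barriers comes from the level of the geometries. The pentafluorophenyl member has a 24.3 kcal/mol barrier in electronic energy above the minimum at the reactant end of the path at B3LYP-D3(BJ)/def2-SVP in the gas phase for the pentafluorophenyl member. The ethyl member has a 22.8 kcal/mol barrier in electronic energy above the minimum at the reactant end of the path at B3LYP-D3(BJ)/def2-SVP in the gas phase for the ethyl member. By experiment this kind of rearrangement runs downhill, even where a calculation makes it uphill: in solution, propargylic sulfenates as a rule turn wholly into the allenyl sulfoxides.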